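`CC[C:9]#[N+:3][CH2-:5].C=CC[CH:1]=[CH2:2]>>C=CC[C@@H:1]1[C:9](CC)=[N:3][CH2:5][CH2:2]1`

`CC[C:9]#[N+:3][CH2-:5].C[Se][CH:1]=[CH2:2]>>CC[C:9]1=[N:3][CH2:5][CH2:2][C@@H:1]1[Se]C`

Taken from left to right as drawn, each of the two reactions is a 1,3-dipolar cycloaddition of a nitrile ylide to an alkene.

The single change between the two reactions is the group on C1: the allyl member has an allyl group there, the methylseleno member a methylseleno group. On the left-hand side of each stands the nitrile ylide, with a formal positive charge on N3, a formal negative charge on the methylene carbon C5 and an ethyl group on C9. Next to it stands an alkene whose double bond joins C1 to the terminal methylene carbon C2. On the right-hand side stands one neutral molecule, a cyclic imine. Its ring has five atoms. In both members the right-hand side has two new bonds, C9-C1 and C5-C2. C1-C2 drops to a single bond. The carbon-nitrogen triple bond of the ylide appears as a double bond in the ring, and the two formal charges are gone. The changed group stands directly on C1 on both sides, and C1 is an atom whose bonds change. In the allyl member a methylene carbon of the group is bonded to C1, and the group's own double bond lies further off. In the methylseleno member the selenium atom is bonded to C1, and its methyl group lies further off.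

Reaction energies are ranked with their signs, the more negative being the lower, and not ranked at 1.0 kcal/mol or less apart; only the level changes; the reaction energies stay electronic and in the gas phase; the four numbers rest on the structures optimised at B3LYP-D3(BJ)/def2-SVP; a reaction energy is, for both members, the difference between the separate, relaxed molecules of the two sides, left-hand side subtracted from right-hand side.

At B3LYP-D3(BJ)/def2-SVP, -73.0 kcal/mol is computed as the reaction energy of the allyl member, -74.0 kcal/mol as that of the methylseleno member, 1.0 kcal/mol from each other: no lower member is named.

The allyl member has a reaction energy of -67.4 kcal/mol at B3LYP-D3(BJ)/def2-TZVP, the methylseleno member one of -68.7 kcal/mol; the methylseleno member's reaction energy is the lower of the two, by 1.3 kcal/mol.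

Subtracting the allyl member's reaction energy from the methylseleno member's gives the energy of a formal exchange: the methylseleno member's reaction forwards, the allyl member's backwards.

The step from B3LYP-D3(BJ)/def2-SVP to B3LYP-D3(BJ)/def2-TZVP changes the reaction energy of the allyl member by +5.6 kcal/mol and that of the methylseleno member by +5.3 kcal/mol; that takes the difference from -1.0 kcal/mol to -1.3 kcal/mol: a change of 0.3 kcal/mol.

For this class the count runs over 328 pairs, which draw on 315 reactions: the median sizes are 5.0 kcal/mol for the shift of a reaction energy and 0.5 kcal/mol for the change of a difference; in eight pairs out of ten the change stays at 1.1 kcal/mol or less; ranking is possible at B3LYP-D3(BJ)/def2-SVP for 225 pairs: at B3LYP-D3(BJ)/def2-TZVP the ranking comes out the same in 195, opposite in none, too close to call in 30; the pairs counted for the class include this pair.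

If a pair is a new one of this class, no correction is applied: the difference at B3LYP-D3(BJ)/def2-SVP is taken over at B3LYP-D3(BJ)/def2-TZVP, and eight times out of ten that misses by 1.1 kcal/mol or less; in 195 of the 225 ranked pairs the lower member stays the same; one reaction energy alone shifts by 5.0 kcal/mol in the median, at least double the 0.5 kcal/mol of a difference; the accuracy of either level is not what these counts test.

In this pair the difference changes by 0.3 kcal/mol, within the rule's 1.1 kcal/mol; no ranking can be given at B3LYP-D3(BJ)/def2-SVP; at B3LYP-D3(BJ)/def2-TZVP the methylseleno member is the lower.

How often such an estimate holds was counted on some computed cases of the class; for further cases it may hold less often.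

With the geometries unchanged, a better level, ωB97M-V/def2-TZVP, gives reaction energies of -78.8 kcal/mol for the allyl member and -79.5 kcal/mol for the methylseleno member.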